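`C[C:3](=O)[O:4]/[C:1](C)=[N:6]/C1CCCC1`

As drawn, C1 bears a methyl group, C3 bears a methyl group and a doubly bonded oxygen, and N6 bears a cyclopentyl ring, in the step `C[C:3](=O)[O:4]/[C:1](C)=[N:6]/C1CCCC1>>C[C:3](=O)[N:6](C1CCCC1)[C:1](C)=[O:4]`. As drawn, from left to right, this step is a Mumm rearrangement.

What is the molecule on the left? It is an open chain in which O4 links two carbons. On one side stands C3, the carbon of an acetyl group. On the other stands C1, which is joined by a double bond to N6, so that the cyclopentyl ring hangs on the nitrogen end of C1-N6.

What is the molecule on the right? It is an imide. N6 carries three single bonds, to the ring, to C1 and to C3. C1 and C3 each belong to an acetyl group, and O4 is the carbonyl oxygen of C1.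

Which bonds are new and which are gone? N6-C3 forms, and it links the two ends of the chain C3, O4, C1, N6 of the molecule on the left. O4-C3 breaks. C1-O4 rises to a double bond, and C1-N6 drops to a single bond.

Both levels are run on one set of geometries, from B3LYP-D3(BJ)/def2-SVP; by reaction energy is meant the difference between the reactant and the product, each at its lowest located minimum; electronic energies in the gas phase are used throughout. From B3LYP-D3(BJ)/def2-SVP to B3LYP-D3(BJ)/def2-TZVP this step's reaction energy goes from -16.4 kcal/mol to -13.3 kcal/mol, a shift of +3.1 kcal/mol. For this class (147 counted steps), shifts run from +1.2 kcal/mol to +2.8 kcal/mol in eight cases of ten, with a median of +2.1 kcal/mol; this step is among those counted and lies over that span. For a further step of this class, the reaction energy at B3LYP-D3(BJ)/def2-TZVP is estimated as the one at B3LYP-D3(BJ)/def2-SVP plus 2.1 kcal/mol; 0.9 kcal/mol is the margin, that span's farthest reach from its median; it is the shift's spread that the margin measures: how near either level comes to the true value is another matter. For this step the rule yields -16.4 kcal/mol plus 2.1 kcal/mol, that is -14.3 kcal/mol, where B3LYP-D3(BJ)/def2-TZVP gives -13.3 kcal/mol; the difference, 1.0 kcal/mol, is outside the margin.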